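`COC(=O)C[N:5]=[N+:7]=[N-:2].COC(=O)O[CH:6]=[CH2:3]`

Note to self, start from the ring: five atoms carry all the bond changes, N5, N7 and N2 from the azide, C6 and C3 from the alkene. The step as drawn: `COC(=O)C[N:5]=[N+:7]=[N-:2].COC(=O)O[CH:6]=[CH2:3]>>COC(=O)C[N:5]1[N:7]=[N:2][CH2:3][C@H:6]1OC(=O)OC`. The step drawn here, read from left to right, is a 1,3-dipolar cycloaddition of an azide to an alkene.

Reading the partners off the structures. In the azide `COC(=O)C[N:5]=[N+:7]=[N-:2]`, the three nitrogens form a chain: N5 carries the methylene that links it to the ester group, N7 in the middle has the formal positive charge, and N2 at the terminus has the formal negative charge. In the alkene `[CH2:3]=[CH:6]OC(=O)OC`, C6 bears the oxygen of the carbonate group and C3 is the bare methylene end. The drawing pairs N5 with C6 and N2 with C3.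

Two bonds form, N5-C6 and N2-C3, and they close a five-membered ring in the product `COC(=O)C[N:5]1[N:7]=[N:2][CH2:3][C@H:6]1OC(=O)OC`. In that ring N5 is joined to N7 and C6, and N2 is joined to N7 and C3. N5-N7 drops to a single bond, and C6-C3 drops to a single bond as well. N7-N2 is drawn double on both sides. The ester group stays on its side chain at N5, and the carbonate group stays on C6. Nothing is drawn as breaking outright.

Conventions for these notes: what follows is electronic energy at B3LYP-D3(BJ)/def2-SVP in the gas phase, with each barrier counted from the complex of the two partners, wherever nothing else is named. Also, bond orders are Wiberg bond orders in the IAO basis.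

How long are N5-C6 and N2-C3 at the opening of the stretch in which the bonds change? 2% of the way along the stretch of the path in which the bonds change, the electronic energy at B3LYP-D3(BJ)/def2-SVP in the gas phase lies 8.4 kcal/mol above the complex of the two partners; N5-C6 measures 2.54 Å (bond order 0.06), N2-C3 measures 2.58 Å (0.06).

Where does the transition state lie? The transition state comes at 43% of the stretch of the path in which the bonds change.

And how far have the forming bonds come there, going by bond order? The two forming bonds have made 36% of their change in bond order at the transition state, on average: by that measure (under 40% early, over 60% late) it is early; where it lies on the way, in per cent of the stretch, is another measure.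

How high is that saddle point? The calculation gives a barrier of 18.9 kcal/mol above the complex of the two partners, in electronic energy at B3LYP-D3(BJ)/def2-SVP in the gas phase. Beside it stands a barrier of 23.2 kcal/mol above the complex of the two partners, in electronic energy at ωB97M-V/def2-TZVP//B3LYP-D3(BJ)/def2-SVP in the gas phase. The path has a single stage.

Now N5-C6 and N2-C3 once more, at the middle of the stretch. 50% of the way along the stretch of the path in which the bonds change, the electronic energy at B3LYP-D3(BJ)/def2-SVP in the gas phase lies 18.4 kcal/mol above the complex of the two partners; N5-C6 measures 2.11 Å (bond order 0.39), N2-C3 measures 2.01 Å (0.50).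

At 50% of that stretch the path is not yet at its end: the energy there lies 42.4 kcal/mol above the minimum at the product end of the path. The step as a whole comes out with a reaction energy of -24.0 kcal/mol between the minima at the two ends of the path, in electronic energy at B3LYP-D3(BJ)/def2-SVP in the gas phase.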